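In `C[N+:5](=[CH2:6])[N-:4]C(=O)C(F)(F)F.CCOC(=O)[C:1]#[CH:2]>>CCOC(=O)[C:1]1=[CH:2][CH2:6][N:5](C)[N:4]1C(=O)C(F)(F)F`, a methyl group sits on N5, a trifluoroacetyl group sits on N4, and C6 is a methylene end. N5 bears the formal positive charge and is doubly bonded to C6. N4, singly bonded to N5, bears the formal negative charge, and the carbonyl carbon of its trifluoroacetyl group is attached directly to it. C6, N5 and N4 thereby make up a chain of three atoms with a carbon at one end and a nitrogen at the other. The partner is ethyl propiolate, which has a carbon-carbon triple bond between C1 and C2. C1 carries the ethyl ester group through the ester's carbonyl carbon, and C2 carries one hydrogen. The two molecules join at both ends of the chain: C6-C2 forms between the methylene end and the hydrogen-bearing carbon, and N4-C1 forms between the acylated nitrogen and the ester-bearing carbon. C6-N5 drops to a single bond, and C2-C1 drops to a double bond. N4 and N5 end up uncharged, each with three single bonds. The product contains a new five-membered ring with two adjacent nitrogens and one carbon-carbon double bond.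

A card (a summary in numbers, counted over reactions of one class) of this reaction's class rests on 42 reactions that we have computed ourselves; each is, as drawn, a 1,3-dipolar cycloaddition of an azomethine imine to an alkyne; all of them pair an azomethine imine with a terminal alkyne; where a reaction has more than one path, the card counts the one that bonds the substituted carbon of the alkyne to the nitrogen end of the dipole. The level is ωB97M-V/def2-TZVP//B3LYP-D3(BJ)/def2-SVP in the gas phase, the energies are electronic, and a barrier counts from the separated molecules. Half of the card's barriers lie under 9.9 kcal/mol, half over it; the middle eight tenths reach from 4.4 kcal/mol to 13.3 kcal/mol. With each member left out in turn, the median of the others misses its barrier by 2.7 kcal/mol on the mean and comes within two kcal/mol for 43% of them. This reaction's own estimate, made without it, is 10.0 kcal/mol. The calculation on this reaction itself puts the barrier at 8.6 kcal/mol. Of the card's barriers eight in ten fill a range, and this one lies inside it. The estimate is 1.4 kcal/mol too high; this miss is smaller than the card's mean error, 2.7 kcal/mol. At the saddle point, C6-C2: between 2.05 Å and 2.28 Å in eight of ten of the card's reactions, 2.15 Å by the card's estimate, 2.04 Å in the calculation; N4-C1: between 2.39 Å and 2.62 Å in eight of ten of the card's reactions, 2.50 Å by the card's estimate, 2.60 Å in the calculation.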